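`C[C:3](C)=[O+:2][O-:1].COCC[SH:4]`

Study notes, this one read from the drawing alone. Around the reacting atoms: two methyl groups sit on C3, the oxide end O2 and O1 stands beside it, and S4 carries H4 plus a two-carbon chain capped by a methoxy group. The step as drawn: `C[C:3](C)=[O+:2][O-:1].COCC[SH:4]>>COCC[S:4][C:3](C)(C)[O:2][OH:1]`. As drawn, from left to right, this step is an addition of the S-H bond of a single thiol molecule across a carbonyl oxide, computed in the gas phase. The left side holds two molecules. In the carbonyl oxide, C3 is double-bonded to O2, O2 carries a formal plus charge, and the end atom O1 carries a formal minus charge. In the thiol, S4 is the one sulfur, and H4 is the hydrogen on it. The right side holds one molecule, an open chain with no formal charge on any atom and a hydroperoxide group at one end. Two new bonds stand on the product side: C3-S4 forms, joining the two molecules, and O1-H4 forms at the end oxygen. S4-H4 breaks. C3-O2 drops to a single bond. C3 has three bonded neighbours on the left and four on the right, with sulfur and oxygen both on that one carbon. S4 is a thiol sulfur on the left and a sulfide sulfur on the right. A reaction energy here is the product side's energy less the reactant side's, taken between the separate, relaxed molecules of the two sides; a single level serves throughout, B3LYP-D3(BJ)/def2-SVP in the gas phase, for geometries and harmonic frequencies too; the class is one in which two molecules become one; each species counts as an ideal gas at 1 atm, 298.15 K; what is called the entropy term is minus the temperature times the change of entropy: plus where entropy is lost, minus where it is gained. The correction of this step is +18.6 kcal/mol: its reaction energy is -44.5 kcal/mol in electronic energy and -25.9 kcal/mol in free energy. Two molecules end as one, so free motion has turned into vibration: the entropy term alone comes to +14.4 kcal/mol; beside the entropy term stands +4.2 kcal/mol of zero-point energy and thermal enthalpy. Over 30,148 computed steps of every class in which two molecules become one (up to 28 non-hydrogen atoms), the median correction is +18.1 kcal/mol, four in five from +16.0 kcal/mol to +19.8 kcal/mol; for a step whose class is not counted, that gives the rule by the count of molecules: electronic reaction energy plus 18.1 kcal/mol, margin 2.1 kcal/mol. That margin comes from the classes counted, most of them cycloadditions, and does not hold for every class: many steps that join two molecules add only about 15 kcal/mol. Counting this class alone, 92 steps give a median correction of +17.8 kcal/mol, four in five between +17.0 kcal/mol and +19.1 kcal/mol; this step's own correction lies inside that range. With the class known, add 17.8 kcal/mol to a further step's electronic reaction energy to get the one in free energy, with a margin of 1.3 kcal/mol, and at least four in five of the counted corrections lie that near the median; the margins told here describe the correction's spread, not the reaction energy's accuracy. On this step, by the count of molecules alone, -44.5 kcal/mol plus 18.1 kcal/mol gives -26.4 kcal/mol, which lies 0.5 kcal/mol from the computed -25.9 kcal/mol: inside the count's margin of 2.1 kcal/mol. The class's rule on this step: -44.5 kcal/mol plus 17.8 kcal/mol gives -26.7 kcal/mol, which lies 0.8 kcal/mol from the computed -25.9 kcal/mol, inside the class's margin of 1.3 kcal/mol; the nearer estimate is the one by the count of molecules.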